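How close can somebody get to this transition state from the drawn structures alone?

Let us go through it slowly, with one forecaster as our test case. The forecaster could see the two structures, the bonds that change, the level and the medium, and it could see no number from the calculation: no energy, no length, no bond order.

The step on the page is `C/[N:1]=[N+:8](\C)[N-:2]c1c(F)c(F)c(F)c(F)c1F.Cl[C:4]#[CH:5]>>C[N:1]1[N:8](C)[N:2](c2c(F)c(F)c(F)c(F)c2F)[C:4](Cl)=[CH:5]1`. The step drawn here, read from left to right, is a 1,3-dipolar cycloaddition of an azimine to an alkyne. Partner A is `C/[N:1]=[N+:8](\C)[N-:2]c1c(F)c(F)c(F)c(F)c1F`, which bears N1, N2 and N8, and partner B is `[CH:5]#[C:4]Cl`, which bears C4 and C5.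

Read the drawing atom by atom. N1 and N8 each carry a methyl group, and N2 carries the pentafluorophenyl ring, with fluorine on all five free positions. N8 bears the formal positive charge and N2 the formal negative one. N1-N8 is drawn double in partner A and single in the product. In partner B, C4 carries the chlorine and C5 carries the hydrogen. C5-C4 is drawn as a triple bond there and as a double bond in the product. Two bonds form, N1-C5 and N2-C4, and the product is a five-membered ring made of N1, N8, N2, C4 and C5. The drawing therefore fixes which end of the dipole meets which end of the alkyne: N1 ends up on the hydrogen-bearing carbon and N2 on the chlorine-bearing carbon.

Now the reasoning, with no figures to lean on. One would expect the pentafluorophenyl ring to pull density away from N2 and to lower the highest occupied orbital of the dipole. The forecaster reasoned that the dipole would then be a weaker nucleophile than a simple dialkyl azimine. The forecaster judged that one chlorine would leave the alkyne a weak electrophile. The forecaster concluded that neither pairing of frontier orbitals would be especially favourable, and that the figure for the barrier should rest on that.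

The two forming bonds came next. The forecaster thought that the aryl ring would encumber N2 as it approached the substituted carbon C4. N1 should reach the open terminal carbon C5 with less trouble. So the forecaster expected an asynchronous transition state, with N1-C5 shorter than N2-C4. The forecaster guessed a length for each bond on that picture. The forecaster reasoned that a five-membered ring closing over a barrier of that kind would place the saddle point near the middle of the path. The forecaster concluded that the transition state would look central, neither early nor late.

Now for the calculation. The level is B3LYP-D3(BJ)/def2-TZVP//B3LYP-D3(BJ)/def2-SVP in the gas phase and the energies are given in electronic energy, unless something else is named; a barrier is counted from the separated molecules.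

Start with the separate molecules. The calculation places the HOMO of partner A at -6.1 eV at B3LYP-D3(BJ)/def2-SVP and the LUMO of partner A at -1.7 eV at B3LYP-D3(BJ)/def2-SVP. Beside them stand the HOMO of partner B at -7.5 eV at B3LYP-D3(BJ)/def2-SVP and the LUMO of partner B at 0.9 eV at B3LYP-D3(BJ)/def2-SVP. The gap from the HOMO of partner A to the LUMO of partner B at B3LYP-D3(BJ)/def2-SVP, 7.0 eV, is larger than the gap from the HOMO of partner B to the LUMO of partner A at B3LYP-D3(BJ)/def2-SVP, 5.8 eV.

Then comes the whole step from end to end, with a reaction energy in electronic energy between the separate, relaxed molecules of the two sides at B3LYP-D3(BJ)/def2-TZVP//B3LYP-D3(BJ)/def2-SVP in the gas phase that comes to -49.5 kcal/mol.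

Now the top of the pass. The barrier in electronic energy above the separated molecules in the gas phase, always with the saddle point and the minima on both sides as optimised at B3LYP-D3(BJ)/def2-SVP, comes to 12.5 kcal/mol at B3LYP-D3(BJ)/def2-SVP, 19.9 kcal/mol at M06-2X/def2-TZVP, 19.3 kcal/mol at ωB97M-V/def2-TZVP, 16.8 kcal/mol at ωB97X-D/def2-SVP and 17.7 kcal/mol at B3LYP-D3(BJ)/def2-TZVP. The blind forecast of 23.0 kcal/mol for the barrier in electronic energy above the separated molecules at B3LYP-D3(BJ)/def2-TZVP//B3LYP-D3(BJ)/def2-SVP in the gas phase lies 5.3 kcal/mol over the calculated value.

What does the path look like on the way up? The path has a single stage. At the transition state the reacting atoms form a ring of five atoms.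

Take the two new contacts one at a time. C5 and N1 face each other with an N1-C5 distance of 1.98 Å at the transition state. The forecast of 2.15 Å for N1-C5 is 0.17 Å longer than the calculated value.

On the chlorine side, the optimised structure has an N2-C4 distance of 2.48 Å. The forecast of 2.35 Å for N2-C4 is 0.13 Å shorter than the calculated value and counts as a hit.

For comparison, the finished ring has an N1-C5 distance of 1.43 Å at the product end of the path and an N2-C4 distance of 1.42 Å.

A second measure comes in here. By bond order is meant the Wiberg bond order in the IAO basis, by charge the IAO charge, at B3LYP-D3(BJ)/def2-SVP. The new bonds stand at a bond order of 0.41 for N1-C5 at the transition state and a bond order of 0.22 for N2-C4. In the old framework the saddle point has a bond order of 1.29 for N1-N8, a bond order of 1.29 for N8-N2 and a bond order of 2.42 for C5-C4.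

Along the path N1-C5 changes before N2-C4. N1-C5 has made 39% of its change in bond order at the transition state, and N2-C4 has made 21% of its change in bond order. The two forming bonds have made 30% of their change in bond order on average. The blind forecast that the transition state would be central does not hold: the saddle point is early.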